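`FC[C:2](CF)=[O+:1][O-:6].Clc1ccccc1C[OH:4]`

Two fluoromethyl groups sit on the reacting carbon C2 in `FC[C:2](CF)=[O+:1][O-:6].Clc1ccccc1C[OH:4]>>FC[C:2](CF)([O:1][OH:6])[O:4]Cc1ccccc1Cl`. The same carbon is double-bonded to O1, which carries a formal positive charge and is joined to O6, which carries a formal negative charge. On the other side of the plus sign, O4 bears H4 and a methylene group, and that methylene group leads to a benzene ring with a chlorine atom on the neighbouring ring carbon. Partner A is `[O-:6][O+:1]=[C:2](CF)CF`, which bears O1, C2 and O6, and partner B is `[OH:4]Cc1ccccc1Cl`, which bears O4 and H4. The step drawn here, read from left to right, is an addition of the O-H bond of a single water or alcohol molecule across a carbonyl oxide, computed in the gas phase.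

Reading across the arrow, C2-O4 forms, O6-H4 forms, O4-H4 breaks, and C2-O1 drops to a single bond. In the product, C2 bears O4 and O1 beside its two fluoromethyl groups, and O1 remains joined to O6, which now carries the former H4. This raises several questions. Does the path pass through an intermediate on its way from the two partners to the product, or does H4 change oxygen atoms in the same motion that joins O4 to C2? The path runs in one stage, and its saddle point has a single imaginary frequency of 458i cm-1. In that mode, of the stretching of the three forming and breaking bonds in the imaginary mode, O6-H4 makes up 62%.

What are the distances at the saddle point? The optimised structure has 2.02 Å for C2-O4 and 1.43 Å for O6-H4 and 1.09 Å for O4-H4 at the transition state. For everything on bonds and electrons below, charges are IAO charges and bond orders are Wiberg bond orders in the IAO basis, at B3LYP-D3(BJ)/def2-SVP. How far has each bond come at this point? C2-O4 has made 33% of its change in bond order at the transition state, O6-H4 has made 24% of its change in bond order, and O4-H4 has made 23% of its change in bond order. For the transfer of H4, at the transition state, O6-H4 and O4-H4 are about equally far along, and along the path O6-H4 and O4-H4 change together. The carbon-oxygen bond that begins as a double bond stands at a C2-O1 bond order of 1.37 at the transition state. Where does this point lie between the two ends of the path? The three forming and breaking bonds have made 26% of their change in bond order on average, and this is an early transition state.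

Which partner gives electrons to the other as O4 meets C2? Among the frontier orbitals of the two partners, the gap from the HOMO of partner A to the LUMO of partner B at B3LYP-D3(BJ)/def2-SVP, 6.1 eV, is larger than the gap from the HOMO of partner B to the LUMO of partner A at B3LYP-D3(BJ)/def2-SVP, 4.5 eV. The charge on the attacking oxygen moves from -0.57 e on O4 at the reactant end of the path to -0.48 e on O4 at the transition state. On the terminal oxygen of partner A, which receives H4, the same two points of the path have -0.46 e on O6 at the reactant end of the path and -0.47 e on O6 at the transition state.

That leaves the energy: how high is the climb, and where does the step end? Unless something else is named, an energy here is a free energy (low modes after Grimme, 1 atm) at ωB97M-V/def2-TZVP on geometries from B3LYP-D3(BJ)/def2-SVP in the gas phase and a barrier is counted from the complex of the two partners. The calculation gives a barrier of 9.7 kcal/mol above the complex of the two partners, in free energy (low modes after Grimme, 1 atm) at ωB97M-V/def2-TZVP//B3LYP-D3(BJ)/def2-SVP in the gas phase. Beyond the saddle point comes a reaction energy that comes to -28.9 kcal/mol between the minima at the two ends of the path, in free energy (low modes after Grimme, 1 atm) at ωB97M-V/def2-TZVP//B3LYP-D3(BJ)/def2-SVP in the gas phase.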